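At the reactant end of the path stands one molecule, `C[CH:8]1[CH2:1][CH:9]([NH2:3])[N+:4]1(N)[O-:10]`, with a ring of four atoms: C8, C1, C9 and N4, joined in that order and closed by the bond from N4 back to C8. C8 carries a methyl group. C9 carries the amino group of N3, and one of the hydrogens of that group, H3, is the atom that moves. N4 bears the formal positive charge and carries a second amino group as well as O10, which bears the formal negative charge. The whole step is drawn as `C[CH:8]1[CH2:1][CH:9]([NH2:3])[N+:4]1(N)[O-:10]>>C[CH:8]=[CH2:1].[H]/[N:3]=[CH:9]/[N:4](N)[OH:10]`. Reading across the arrow, one bond forms and three break. O10-H3 forms. N3-H3 breaks, as do the two ring bonds C8-N4 and C1-C9. These two ring bonds stand opposite each other in the ring, so the ring comes apart into two fragments: C8 and C1 go off with the methyl group as the alkene, and C9 and N4 stay in the second product with N3 and O10. C8-C1 rises to a double bond, and C9-N3 rises to a double bond as well. The formal charges on N4 and O10 are gone from the second product as drawn. The drawn change thus moves a hydrogen from N3 to O10 and opens two ring bonds.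

Three questions stand open. Do the hydrogen transfer and the opening of the ring run together, or does one run ahead of the other? Where along the path does the transition state lie? How high does it stand?

Two conventions apply from here on. Energies are given in electronic energy at B3LYP-D3(BJ)/def2-SVP in the gas phase, unless something else is named, and a barrier is counted from the minimum at the reactant end of the path. The charges are IAO charges and the bond orders are of Wiberg's kind, in the IAO basis.

The atoms to look at are O10 and H3, with N3 beside them, and the two ring bonds. In the calculation, at 2% of the stretch of the path in which the bonds change the electronic energy at B3LYP-D3(BJ)/def2-SVP in the gas phase is 12.1 kcal/mol above the minimum at the reactant end of the path, with O10-H3 at 1.67 Å (bond order 0.12), C8-N4 at 1.58 Å (0.85), C1-C9 at 1.58 Å (0.93), N3-H3 at 1.05 Å (0.78).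

Next comes the top of the path. The transition state comes at 64% of the stretch of the path in which the bonds change. Judged by how far the bond changes have come, the transition state is late. The climb to that saddle point amounts to a barrier of 52.0 kcal/mol in electronic energy above the minimum at the reactant end of the path at B3LYP-D3(BJ)/def2-SVP in the gas phase. Beside it stands a barrier of 57.7 kcal/mol in electronic energy above the minimum at the reactant end of the path at ωB97M-V/def2-TZVP//B3LYP-D3(BJ)/def2-SVP in the gas phase.

How do the four bonds compare there? O10-H3 and N3-H3 are about equally far along at the transition state. At the transition state, O10-H3 is further along than C8-N4, and N3-H3 is further along than C1-C9 at the transition state.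

Now the sequence along the path. The two bonds at H3 make one pair, and the two ring bonds make the other. Along the path O10-H3 and N3-H3 change together, and along the path C1-C9 and C8-N4 change together. Across the pairs, along the path C8-N4 lags behind O10-H3, and along the path C1-C9 lags behind N3-H3. For the hydrogen, O10-H3 reaches half of its change at 21% of the stretch of the path in which the bonds change, and N3-H3 reaches half of its change at 21% of that stretch. For the ring, C8-N4 reaches half of its change at 63% of that stretch, and C1-C9 reaches half of its change at 63% of that stretch. The path runs in one stage.

The two ring bonds are the ones to read next, with O10-H3 and N3-H3 beside them. Beyond the saddle point, at 97% of the stretch of the path in which the bonds change the electronic energy at B3LYP-D3(BJ)/def2-SVP in the gas phase is 38.4 kcal/mol above the minimum at the reactant end of the path, with O10-H3 at 0.99 Å (bond order 0.76), C8-N4 at 2.19 Å (0.10), C1-C9 at 2.31 Å (0.11), N3-H3 at 1.80 Å (0.11). At 97% of that stretch the path is not yet at its end: the energy there lies 34.3 kcal/mol above the minimum at the product end of the path. The step carries a 4.1 kcal/mol reaction energy in electronic energy between the minima at the two ends of the path at B3LYP-D3(BJ)/def2-SVP in the gas phase.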